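`C=[C:8]1[O:6][C:4](=O)[C@@:2]1(C)c1ccncc1`

Study notes, this step. C2 carries a methyl group and a pyridine ring, joined through the ring carbon opposite the nitrogen; its neighbour C8 carries a methylene end by a double bond; its other neighbour C4 carries a carbonyl oxygen. The step as drawn: `C=[C:8]1[O:6][C:4](=O)[C@@:2]1(C)c1ccncc1>>C=[C:8]=[C:2](C)c1ccncc1.O=[C:4]=[O:6]`. The step drawn here, read from left to right, is a loss of carbon dioxide from a 4-alkylidene beta-lactone to an allene.

The reactant `C=[C:8]1[O:6][C:4](=O)[C@@:2]1(C)c1ccncc1` holds one four-membered ring, built from C2, C4, O6 and C8 in that order, with C8 closing back onto C2. C2 has four different substituents and a drawn configuration. On the other side stand two separate molecules. The allene `C=[C:8]=[C:2](C)c1ccncc1` is a chain of three carbons: the methylene carbon, C8 in the middle, and C2 at the other end, bearing the methyl group and the pyridine ring. Carbon dioxide `O=[C:4]=[O:6]` is C4 with O6 and the former carbonyl oxygen. Two bonds break: C2-C4 and O6-C8. No new pair of atoms is joined: C2-C8 rises to a double bond, and C4-O6 rises to a double bond. The ring is gone on the product side, and C2 has three neighbours there.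

A reaction energy is the difference between the separate, relaxed molecules of the two sides; electronic energies in the gas phase are used throughout; only the level of the energy changes: the geometries are those of B3LYP-D3(BJ)/def2-SVP. For this step the calculation gives a reaction energy of -4.5 kcal/mol at M06-2X/def2-TZVP and of -1.8 kcal/mol at ωB97M-V/def2-TZVP, a shift of +2.7 kcal/mol. Within the class, over 60 counted steps, the same change of level shifts the reaction energy by +1.5 kcal/mol in the median, by +1.3 kcal/mol to +2.1 kcal/mol in eight of ten; this step, one of those counted, lies over that span. With a further step of this class in hand, add 1.5 kcal/mol to its reaction energy at M06-2X/def2-TZVP to estimate the one at ωB97M-V/def2-TZVP, allowing 0.6 kcal/mol, that span's farthest reach from its median; what the margin covers is the shift's spread among the counted steps, not the error of either level. On this step: -4.5 kcal/mol plus 1.5 kcal/mol gives -3.0 kcal/mol; the value computed at ωB97M-V/def2-TZVP is -1.8 kcal/mol; 1.2 kcal/mol apart, outside the margin.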